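The forecaster could see the structures of this step and the list of bonds that change, and it could see no number of the calculation. The step as drawn is `C[C:9](C(F)F)=[CH2:1].CC(C)[C:6](=[O:7])[O:4][OH:10]>>C[C@@:9]1(C(F)F)[CH2:1][O:10]1.CC(C)[C:6]([OH:7])=[O:4]`. As drawn, from left to right, this step is an epoxidation of an alkene by a peracid (the Prilezhaev reaction). Partner A is `[CH2:1]=[C:9](C)C(F)F`, which bears C1 and C9, and partner B is `CC(C)[C:6](=[O:7])[O:4][OH:10]`, which bears O4, H10, C6, O7 and O10.

In partner A, C9 carries a methyl group and a difluoromethyl group, and C1 is a bare methylene end joined to C9 by the double bond. In partner B, O10 is the terminal oxygen of the peroxide chain: it bears H10 and is bonded to O4, and O4 is bonded to C6, which also carries the carbonyl oxygen O7. Across the step, C1-O10, C9-O10 and H10-O7 form, while O10-H10 and O10-O4 break. C1-C9 drops to a single bond, C6-O7 drops to a single bond, and O4-C6 rises to a double bond.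

How high should the barrier be? The forecaster reasoned that the methyl group would make the alkene more reactive, while the difluoromethyl group would pull electron density out of the double bond. It expected the fluorinated group to slow the attack of the oxygen and to raise the barrier above that of an ordinary disubstituted alkene.

Where should O10 stand at the transition state? The forecaster expected an uneven approach. It reasoned that the difluoromethyl group would destabilise positive character at C9. It also thought that the substituents on C9 would push the oxygen toward the bare methylene. O10 should therefore stand closer to C1 than to C9.

What should the transition state look like as a whole? The forecaster judged that it would be central along the path, neither reactant-like nor product-like.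

Now the calculation, and the energies. Energies are given in electronic energy at ωB97M-V/def2-TZVP//B3LYP-D3(BJ)/def2-SVP in the gas phase and a barrier is counted from the separated molecules, unless something else is named. From one side of the reaction to the other, the calculation has a -49.8 kcal/mol reaction energy in electronic energy between the separate, relaxed molecules of the two sides at ωB97M-V/def2-TZVP//B3LYP-D3(BJ)/def2-SVP in the gas phase. How high is the climb on the way? The calculation first offers a barrier that comes to 13.9 kcal/mol in electronic energy above the separated molecules at B3LYP-D3(BJ)/def2-SVP in the gas phase. Next stands a barrier that comes to 25.8 kcal/mol in electronic energy above the separated molecules at ωB97M-V/def2-TZVP//B3LYP-D3(BJ)/def2-SVP in the gas phase. The blind forecast of 18.0 kcal/mol for the barrier in electronic energy above the separated molecules at ωB97M-V/def2-TZVP//B3LYP-D3(BJ)/def2-SVP in the gas phase lies 7.8 kcal/mol under the calculated value.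

Where does O10 stand at the saddle point? The optimised structure has C1-O10 at 2.03 Å at the transition state. The forecast of 1.95 Å for C1-O10 is 0.08 Å shorter than the calculated value and counts as a hit. On the substituted carbon it has C9-O10 at 2.05 Å. The forecast of 2.25 Å for C9-O10 is 0.20 Å longer than the calculated value. C1-O10 at the transition state, 2.03 Å, and C9-O10, 2.05 Å, are about the same. Then come C1-O10 at 1.43 Å at the product end of the path and C9-O10 at 1.44 Å.

What happens meanwhile inside partner B? It enters with O10-O4 at 1.43 Å at the reactant end of the path and O10-H10 at 0.99 Å. The saddle point has O10-O4 at 1.86 Å at the transition state, O10-H10 at 1.02 Å and H10-O7 at 1.56 Å.

What does it cost to bring the two partners into this shape? The electronic distortion energy of partner A at B3LYP-D3(BJ)/def2-SVP in the gas phase, 2.3 kcal/mol, is smaller than that of partner B, 28.5 kcal/mol. Set beside those two figures is an electronic interaction energy of -17.0 kcal/mol between the two distorted partners at the transition state at B3LYP-D3(BJ)/def2-SVP in the gas phase.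

Next, the electrons. The charges are IAO charges and the bond orders are of Wiberg's kind, in the IAO basis, at B3LYP-D3(BJ)/def2-SVP. Between the two molecules, partner A has given up 0.32 e of charge at the transition state, and partner B has taken up 0.32 e of charge at the transition state. Within partner B, O4 shows a charge of -0.15 e on O4 at the reactant end of the path and a charge of -0.34 e on O4 at the transition state.

How far has each bond come at the saddle point? At the peroxide link, O10-O4 has made 49% of its change in bond order. On the alkene carbons, C1-O10 has made 37% of its change in bond order, and C9-O10 has made 33% of its change in bond order. For the proton, H10-O7 has made 17% of its change in bond order, and O10-H10 has made 14% of its change in bond order. For the step as a whole, along the path the bonds change in one stage, and the several forming and breaking bonds have made 30% of their change in bond order on average at the transition state. The blind forecast that the transition state would be central does not hold: this is an early transition state.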